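`CC[C:5](=[O:2])[C@:1]([CH3:4])([O-:9])[OH:7]`

I begin at C1. It carries the methyl group C4, the hydroxyl oxygen O7 and the negatively charged oxygen O9. Its neighbour is C5, a ketone carbon with the double-bonded oxygen O2 and an ethyl group. So one carbon holds two oxygens and a methyl group, and the carbon beside it holds a carbonyl. Here is the step as drawn: `CC[C:5](=[O:2])[C@:1]([CH3:4])([O-:9])[OH:7]>>CC[C@:5]([O-:2])([C:1](=[O:9])[OH:7])[CH3:4]`.

I read the right side now. C4 sits on C5, so C4-C5 forms and C1-C4 breaks. O2 bears the negative charge there, so C5-O2 drops to a single bond. O9-C1 rises to a double bond, and C1 ends up in a carboxylic acid group with O7. Both sides carry one negative charge. The left side marks C1 as a stereocentre, and the right side marks C5. As drawn, from left to right, this step is a 1,2-shift of a carbon group in the hydroxide adduct of an aliphatic 1,2-diketone, the migration step of the benzilic acid rearrangement.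

Before any number, I want what a forecaster working blind expected from these structures. The forecaster reasoned that the negative oxygen on C1 would push electrons toward the migrating methyl group. It reasoned that the methyl group would carry its bonding pair onto C5, and that O2 would take up the displaced pair. The forecaster argued that a methyl group would lack a pi system to bridge the shift. It expected this shift to be harder than an aryl shift. The forecaster judged that forming the carboxylic acid group should be a strong gain. It also thought the negative charge would sit well on the tertiary oxygen at C5. The forecaster concluded that the step should run clearly downhill.

Now I need numbers. Energies are given in electronic energy at ωB97M-V/def2-TZVP//B3LYP-D3(BJ)/ma-def2-SVP (with p functions on hydrogen) in a conductor-like polarizable continuum model of water, unless something else is named, and a barrier is counted from the reactant at its lowest located minimum; the geometries were optimised in that medium too.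

I commit to the plain climb. The calculation finds a barrier in electronic energy above the reactant at its lowest located minimum at ωB97M-V/def2-TZVP//B3LYP-D3(BJ)/ma-def2-SVP (with p functions on hydrogen) in a conductor-like polarizable continuum model of water that comes to 23.5 kcal/mol. On the height of the climb, the blind forecast of 19.0 kcal/mol for the barrier in electronic energy above the reactant at its lowest located minimum at ωB97M-V/def2-TZVP//B3LYP-D3(BJ)/ma-def2-SVP (with p functions on hydrogen) in a conductor-like polarizable continuum model of water came out 4.5 kcal/mol too low.

That is one kind of energy, and I take the others in turn. Zero-point energy comes next, with a barrier in electronic energy with zero-point energy above the reactant at its lowest located minimum at ωB97M-V/def2-TZVP//B3LYP-D3(BJ)/ma-def2-SVP (with p functions on hydrogen) in a conductor-like polarizable continuum model of water that comes to 21.9 kcal/mol. For enthalpy I have a barrier in enthalpy above the reactant at its lowest located minimum at ωB97M-V/def2-TZVP//B3LYP-D3(BJ)/ma-def2-SVP (with p functions on hydrogen) in a conductor-like polarizable continuum model of water that comes to 21.8 kcal/mol. The free energy with harmonic modes brings a barrier in free energy (harmonic, 1 atm) above the reactant at its lowest located minimum at ωB97M-V/def2-TZVP//B3LYP-D3(BJ)/ma-def2-SVP (with p functions on hydrogen) in a conductor-like polarizable continuum model of water that comes to 22.4 kcal/mol. Treating the low modes after Grimme gives a barrier in free energy (low modes after Grimme, 1 atm) above the reactant at its lowest located minimum at ωB97M-V/def2-TZVP//B3LYP-D3(BJ)/ma-def2-SVP (with p functions on hydrogen) in a conductor-like polarizable continuum model of water that comes to 22.1 kcal/mol.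

One choice remains. A standard state fixes the pressure or concentration at which every dissolved species is counted, and a free energy belongs to that reference. The other standard state puts the harmonic free energy at a barrier in free energy (harmonic, 1 M) above the reactant at its lowest located minimum at ωB97M-V/def2-TZVP//B3LYP-D3(BJ)/ma-def2-SVP (with p functions on hydrogen) in a conductor-like polarizable continuum model of water that comes to 22.4 kcal/mol. With the low modes after Grimme, that standard state leaves a barrier in free energy (low modes after Grimme, 1 M) above the reactant at its lowest located minimum at ωB97M-V/def2-TZVP//B3LYP-D3(BJ)/ma-def2-SVP (with p functions on hydrogen) in a conductor-like polarizable continuum model of water that comes to 22.1 kcal/mol.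

Next, the zero of the count. This step has one reactant molecule. So far every barrier has started from that reactant at its lowest located minimum. The minimum at the reactant end of the path is a starting point of its own. From there the path shows a barrier in electronic energy above the minimum at the reactant end of the path at ωB97M-V/def2-TZVP//B3LYP-D3(BJ)/ma-def2-SVP (with p functions on hydrogen) in a conductor-like polarizable continuum model of water that comes to 22.8 kcal/mol.

Where does the step lead? The path ends with a -6.6 kcal/mol reaction energy in electronic energy between the minima at the two ends of the path at ωB97M-V/def2-TZVP//B3LYP-D3(BJ)/ma-def2-SVP (with p functions on hydrogen) in a conductor-like polarizable continuum model of water. The geometry method gives a -5.3 kcal/mol reaction energy in electronic energy between the minima at the two ends of the path at B3LYP-D3(BJ)/ma-def2-SVP (with p functions on hydrogen) in a conductor-like polarizable continuum model of water. The relaxed molecules show a -5.9 kcal/mol reaction energy in electronic energy between the separate, relaxed molecules of the two sides at ωB97M-V/def2-TZVP//B3LYP-D3(BJ)/ma-def2-SVP (with p functions on hydrogen) in a conductor-like polarizable continuum model of water. The blind forecast of -16.0 kcal/mol for the reaction energy in electronic energy between the separate, relaxed molecules of the two sides at ωB97M-V/def2-TZVP//B3LYP-D3(BJ)/ma-def2-SVP (with p functions on hydrogen) in a conductor-like polarizable continuum model of water came out 10.1 kcal/mol too low.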